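Which bonds have to be made and broken in `CC/[C:2](C)=[S+:7]/[O-:3].COC(=O)[CH:1]=[CH2:5]>>CC[C@@:2]1(C)[S:7][O:3][C@H:1](C(=O)OC)[CH2:5]1`? Two bonds form, C2-C5 and O3-C1. Nothing breaks outright as drawn: C2-S7 drops to a single bond, and C5-C1 drops to a single bond.

What do you see on the left? Take the partner `CC/[C:2](C)=[S+:7]/[O-:3]`. C2 carries a methyl group and an ethyl group and is double-bonded to S7. S7 is joined to O3, and it bears a formal plus charge while O3 bears a formal minus charge. So C2, S7 and O3 make a chain of three atoms, and its two ends are C2 and O3. Now take the partner `[CH2:5]=[CH:1]C(=O)OC`, methyl acrylate. C1 carries the ester group and one hydrogen, C5 is the methylene end, and these two atoms share the double bond.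

Who bonds to whom? C5 bonds to C2, and C1 bonds to O3. Walk round the product `CC[C@:2]1(C)[CH2:5][C@@H:1](C(=O)OC)[O:3][S:7]1` and you can check this: C2 is joined to S7, S7 to O3, O3 to C1, C1 to C5, and C5 back to C2, so the product holds a five-membered ring. The formal charges are gone. The ester group is still on C1, which now has O3 as a neighbour. C2 still carries its methyl and ethyl groups, and you can read both C1 and C2 as stereocentres in the drawn product.

And the saddle point between the two sides? Its reacting atoms form a ring of five atoms, and the calculation has this transition state exo, with the ester carbonyl group s-cis to the reacting C5-C1 double bond. How high does it stand?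

Energies are electronic, at B3LYP-D3(BJ)/def2-SVP; the barrier is counted from the complex of the two partners; each number in a solvent rests on single points at the gas-phase geometries and is set against the gas phase; 0.5 kcal/mol or less counts as about the same. C2-C5 and O3-C1 form in the same step. The calculation gives this step a barrier of 20.6 kcal/mol in the gas phase. In the conductor-like model acetonitrile lowers the barrier by 0.5 kcal/mol and toluene lowers it by 0.3 kcal/mol: both count as about the same as in the gas phase. In SMD acetonitrile lowers the barrier by 1.2 kcal/mol and toluene lowers it by 0.8 kcal/mol. For acetonitrile SMD leaves the barrier 0.7 kcal/mol below the conductor-like model's, the larger of the two gaps between the models. Charges are IAO charges. The labelled atoms are C1 and C5 of methyl acrylate and C2, S7 and O3 of its partner; at them C2-C5 and O3-C1 form, C2-S7 and C5-C1 drop to a single bond, and S7-O3 is drawn single on both sides. At the transition state the labelled atoms bear 0.40 e less charge, signs aside, than at the reactant end of the path. Of every 100 steps computed alike whose labelled atoms bear over 0.10 e less charge, signs aside, at the transition state, acetonitrile in the conductor-like model lowers the barrier in 31, leaves it about the same in 35 and raises it in 34: this step is one of the 35 with about the same barrier; in SMD acetonitrile lowers this step's barrier. Oxidised sulfur needs a larger basis than def2-SVP. For steps of this kind the more reliable ωB97M-V/def2-TZVP puts the gas-phase barrier about 8 kcal/mol higher than B3LYP-D3(BJ)/def2-SVP does, which would make it about 29 kcal/mol for this step.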